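How do these two molecules come together, and how high is the barrier on that road?

Look first at the groups in the drawing, `Cl[C:1]#[N+:3][N-:9]c1ccccc1.c1cc([C:4]#[CH:8])ccn1>>Cl[c:1]1[n:3][n:9](-c2ccccc2)[cH:8][c:4]1-c1ccncc1`. Partner A is `Cl[C:1]#[N+:3][N-:9]c1ccccc1`, which bears C1, N3 and N9, and partner B is `[CH:8]#[C:4]c1ccncc1`, which bears C4 and C8. On partner A, chlorine sits on C1 and a phenyl ring sits on N9, with N3 between them. On partner B, a pyridine ring sits on C4, and C8 carries just its hydrogen.

As drawn, from left to right, this step is a 1,3-dipolar cycloaddition of a nitrile imine to an alkyne.

Two new bonds must form: C1-C4 and N9-C8. The product has a new ring of five atoms. That leaves several things open. How far has each new bond come at the transition state? Where does that point lie between the two ends of the path? Which partner gives electrons, what does it cost to bend each partner into shape, and how high is the climb?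

Take the geometry to begin with. The optimised saddle point has C1-C4 at 2.38 Å and N9-C8 at 2.40 Å at the transition state. The new ring in the product has a C1-C4 distance of 1.43 Å at the product end of the path and an N9-C8 distance of 1.36 Å.

For the progress of each bond, note that the bond orders are of Wiberg's kind, in the IAO basis, at B3LYP-D3(BJ)/def2-SVP. The transition state has C1-C4 with a bond order of 0.18 at the transition state and N9-C8 with a bond order of 0.18. At the transition state, C1-C4 and N9-C8 are about equally far along. In numbers, the two forming bonds have made 14% of their change in bond order on average at the transition state. Among the bonds already present in the drawing, the calculation has C1-N3 with a bond order of 2.01, N3-N9 with a bond order of 1.42 and C4-C8 with a bond order of 2.61. This is an early transition state, and the path runs in one stage.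

Which partner gives electrons? Look at the frontier orbitals: the gap from the HOMO of partner A to the LUMO of partner B at B3LYP-D3(BJ)/def2-SVP, 4.4 eV, is smaller than the gap from the HOMO of partner B to the LUMO of partner A at B3LYP-D3(BJ)/def2-SVP, 4.7 eV.

Now the energies. Barriers are counted from the complex of the two partners; unless something else is named they are given in electronic energy, in the gas phase, at ωB97X-D/def2-SVP//B3LYP-D3(BJ)/def2-SVP. What does it cost to bend each partner into shape? The electronic distortion energy of partner B at B3LYP-D3(BJ)/def2-SVP in the gas phase, 3.9 kcal/mol, is smaller than that of partner A, 8.3 kcal/mol. Once bent, the partners meet with an electronic interaction energy of -11.1 kcal/mol between the two distorted partners at the transition state at B3LYP-D3(BJ)/def2-SVP in the gas phase.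

How high is the climb, then? The calculation gives a barrier in electronic energy above the complex of the two partners at ωB97X-D/def2-SVP//B3LYP-D3(BJ)/def2-SVP in the gas phase that comes to 8.8 kcal/mol.

And where does the step end? The computed path closes with a -118.7 kcal/mol reaction energy in electronic energy between the minima at the two ends of the path at ωB97X-D/def2-SVP//B3LYP-D3(BJ)/def2-SVP in the gas phase. With the geometries unchanged, a better level, ωB97M-V/def2-TZVP, gives this step a reaction energy of -113.0 kcal/mol.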